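`FC(F)[C:1]1=[CH:9][C:8](=[O:6])[C:10](=[O:4])[O:2]1>>FC(F)[C:1]([CH:9]=[C:8]=[O:6])=[O:2].[C-:10]#[O+:4]`

`O=[N+]([O-])c1cccc([C:1]2=[CH:9][C:8](=[O:6])[C:10](=[O:4])[O:2]2)c1>>O=[N+]([O-])c1cccc([C:1]([CH:9]=[C:8]=[O:6])=[O:2])c1.[C-:10]#[O+:4]`

One class holds both reactions shown: taken from left to right as drawn, either one is a loss of carbon monoxide from a furan-2,3-dione to an alpha-oxoketene.

In both reactions the left-hand side is one molecule, a five-membered ring of C1, C9, C8, C10 and O2, with O4 doubly bonded to C10 and O6 doubly bonded to C8. The right-hand side is two molecules: an open chain that holds C1, O2, C9, C8 and O6, and carbon monoxide, made up of C10 and O4. Two bonds break, O2-C10 and C10-C8, and the ring is gone. No pair of atoms is bonded on the right-hand side that is unbonded on the left-hand side. O2-C1 rises to a double bond, the carbonyl of the chain. C8-C9 rises to a double bond, and C9, C8 and O6 make up the ketene unit. C9-C1 drops to a single bond. C10-O4 is drawn double on the left-hand side and triple on the right-hand side. The one group changed is the substituent on C1: a difluoromethyl group in the difluoromethyl member, a 3-nitrophenyl group in the 3-nitrophenyl member. On both sides of each reaction this group is bonded to C1, an atom whose bonds to O2 and C9 change. O2, one end of the lost bond O2-C10, is a neighbour of C1, and C9 stands between C1 and C8, one end of the lost bond C10-C8.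

Neither the kind of energy nor the level changes: each number is an electronic reaction energy at B3LYP-D3(BJ)/def2-SVP; reaction energies are ranked with their signs, the more negative being the lower, and not ranked at 1.0 kcal/mol or less apart; reactants and products keep their gas-phase structures, and the solvent model is applied to these in a single-point calculation; a reaction energy is, for both members, the difference between the separate, relaxed molecules of the two sides, left-hand side subtracted from right-hand side. For the reaction energy in the gas phase the calculation returns 16.5 kcal/mol for the difluoromethyl member and 20.5 kcal/mol for the 3-nitrophenyl member, so that the difluoromethyl member lies 4.0 kcal/mol lower. Taken in a conductor-like polarizable continuum model of acetonitrile, the reaction energy is 18.0 kcal/mol in the difluoromethyl member's case and 22.6 kcal/mol in the 3-nitrophenyl member's; the difluoromethyl member's reaction energy is the lower of the two, by 4.6 kcal/mol. On paper, the 3-nitrophenyl member's reaction forwards and the difluoromethyl member's backwards add up to an exchange, whose energy is the 3-nitrophenyl member's reaction energy less the difluoromethyl member's. Putting the conductor-like model of acetonitrile in place of the gas phase shifts the difluoromethyl member's reaction energy by +1.5 kcal/mol and the 3-nitrophenyl member's by +2.1 kcal/mol; the difference was +4.0 kcal/mol and becomes +4.6 kcal/mol: a change of 0.6 kcal/mol. From 235 reactions of this class 341 pairs were formed and counted: the median sizes are 1.7 kcal/mol for the shift of a reaction energy and 0.4 kcal/mol for the change of a difference; in eight pairs out of ten the change stays at 1.0 kcal/mol or less; 196 pairs can be ranked in the gas phase, and in the conductor-like model of acetonitrile the ranking is unchanged in 185, reversed in 1 and lost, as too close, in 10; this pair is part of that count. If the pair is a new one of this class, take the difference as it stands in the gas phase and use that value in the conductor-like model of acetonitrile: eight pairs out of ten stay within 1.0 kcal/mol; of the 196 ranked pairs the ranking survives in 185; one reaction energy alone shifts by 1.7 kcal/mol in the median, at least double the 0.4 kcal/mol of a difference; whether the continuum model is right in itself, these counts do not say. This pair's own difference changes by 0.6 kcal/mol between the two settings, within the rule's 1.0 kcal/mol; the ranking is the same both times: the difluoromethyl member lies lower in the gas phase and in the conductor-like model of acetonitrile.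

How often such an estimate holds was counted on some computed cases of the class; for further cases it may hold less often.

On the same geometries the more reliable ωB97M-V/def2-TZVP gives gas-phase reaction energies of +9.9 kcal/mol for the difluoromethyl member and +12.6 kcal/mol for the 3-nitrophenyl member.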